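Of the bonds to be made and broken in `C/[N:1]=[CH:6]/[CH:9]=[C:7](/c1cccc(F)c1)[O:8][C:5](C)=O>>C[N:1](/[CH:6]=[CH:9]\[C:7](c1cccc(F)c1)=[O:8])[C:5](C)=O`, N1-C5 forms and O8-C5 breaks. As drawn, from left to right, this step is a 1,5-shift of an acyl group from oxygen to nitrogen. The molecule on the left combines an imine with an enol ester in one open chain: N1 is the imine nitrogen and bears a methyl group, while O8 is the enol oxygen on C7 and holds the acetyl group through C5. The molecule on the right is its isomer, an open-chain amide that is also an aryl ketone, with N1 as the amide nitrogen and C7 as the ketone carbon. The chain from O8 to N1 runs through C7, C9 and C6. C5 is the carbon that changes partners: an ester carbonyl carbon bound to O8 on the left, an amide carbonyl carbon bound to N1 on the right. N1, two-coordinate on the left, is three-coordinate on the right. O8, two-coordinate on the left, is a one-coordinate carbonyl oxygen on the right. N1-C6 drops to a single bond, and C6-C9 rises to a double bond. C9-C7 drops to a single bond, and C7-O8 rises to a double bond. Across the carbon-carbon double bond of the reactant, C6 and O8 stand cis; across that of the product, N1 and C7 stand cis. C7 bears a phenyl ring with a fluorine meta to the point of attachment. Throughout this class one molecule becomes another; energies, geometries and harmonic frequencies alike come from B3LYP-D3(BJ)/def2-SVP, gas phase; both reaction energies are taken between the reactant and the product, each at its lowest located minimum, the reactant side's energy being taken off the product side's; each species counts as an ideal gas at 1 atm, 298.15 K. A correction of +2.4 kcal/mol leads from this step's reaction energy of -12.4 kcal/mol in electronic energy to -10.0 kcal/mol in free energy. +1.3 kcal/mol is the entropy term by itself: with the count of molecules unchanged, translation carries over and rotation nearly so; the rest of the correction, +1.1 kcal/mol, is zero-point energy and thermal enthalpy. Over all 14,077 computed steps in which one molecule becomes another, whatever their class, none larger than 26 non-hydrogen atoms, the median of the corrections is 0.0 kcal/mol and four in five fall between -1.7 kcal/mol and +2.8 kcal/mol; a step of an unknown class can go by its electronic reaction energy alone, give or take 2.8 kcal/mol. The 156 steps counted for this class have their median correction at +1.4 kcal/mol, and four in five of the corrections lie between +0.5 kcal/mol and +2.4 kcal/mol; this step's own correction lies at the upper end of that range. The reaction energy in free energy of a further step of this class is estimated by its electronic reaction energy plus 1.4 kcal/mol, the margin being 1.0 kcal/mol, as far as that range reaches from the median; the margins told here describe the correction's spread, not the reaction energy's accuracy. Here the rule by the count of molecules leaves -12.4 kcal/mol as it stands, and the calculation gives -10.0 kcal/mol: a gap of 2.4 kcal/mol, inside that rule's margin of 2.8 kcal/mol. The class's rule, worked likewise: -12.4 kcal/mol plus 1.4 kcal/mol gives -11.0 kcal/mol, 1.0 kcal/mol from the computed -10.0 kcal/mol, inside the class's margin of 1.0 kcal/mol; the nearer estimate is the class's.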